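What could anyone have said about this sulfine and this alkyne from the structures alone, and how close did that come to the calculation?

The forecaster could see the structures, the bonds that change, the level, the medium and the questions; it could see no number of the calculation. The reaction as drawn is `CC(C)/[CH:2]=[S+:7]/[O-:4].CCOC(=O)C[C:9]#[CH:3]>>CCOC(=O)C[C:9]1=[CH:3][O:4][S:7][C@H:2]1C(C)C`. The step drawn here, read from left to right, is a 1,3-dipolar cycloaddition of a sulfine (a thiocarbonyl oxide) to an alkyne. Partner A is `CC(C)/[CH:2]=[S+:7]/[O-:4]`, which bears C2, O4 and S7, and partner B is `[CH:3]#[C:9]CC(=O)OCC`, which bears C3 and C9. In the drawing, C2 carries the isopropyl group, and S7 stands between C2 and O4. C9 carries the methylene group with the ester, while C3 is the terminal alkyne carbon. Two bonds form, C2-C9 and O4-C3, and they close a five-membered ring of C2, S7, O4, C3 and C9.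

From there the forecaster reasoned that the alkyne would have to bend out of its linear shape and that a sulfine would be only a moderate dipole. It judged the height of the barrier from those two points. The forecaster pictured C2 as the nucleophilic end of the dipole and O4 as the electrophilic end, which is probably the wrong way round, since in a sulfine the oxygen is normally the nucleophilic end. It expected the carbon end to lead, so C2-C9 should be the shorter forming bond at the transition state. The forecaster argued that O4-C3 should be the longer one, because the carbon-oxygen bond would lag and its final length would be short. It expected both distances to stay clear of their product values and the alkyne to be bent only slightly. The forecaster concluded that the transition state should be early.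

Now to the calculation. What follows is electronic energy at ωB97M-V/def2-TZVP on geometries from B3LYP-D3(BJ)/def2-SVP in the gas phase wherever nothing else is named, with each barrier counted from the separated molecules. Begin with the frontier orbitals. The gap from the HOMO of partner B to the LUMO of partner A at B3LYP-D3(BJ)/def2-SVP, 5.5 eV, is smaller than the gap from the HOMO of partner A to the LUMO of partner B at B3LYP-D3(BJ)/def2-SVP, 6.7 eV. The transition state has a single imaginary frequency of 470i cm-1. What does it cost to reach it? The 11.8 kcal/mol of electronic energy to distort partner A, the 11.6 kcal/mol of electronic energy to distort partner B and the electronic interaction energy of -13.8 kcal/mol between them add up to the barrier of 9.6 kcal/mol in electronic energy above the separated molecules at B3LYP-D3(BJ)/def2-SVP in the gas phase. The figure for the step comes out as a barrier in electronic energy above the separated molecules at ωB97M-V/def2-TZVP//B3LYP-D3(BJ)/def2-SVP in the gas phase that comes to 20.6 kcal/mol. The blind forecast of 18.0 kcal/mol for the barrier in electronic energy above the separated molecules at ωB97M-V/def2-TZVP//B3LYP-D3(BJ)/def2-SVP in the gas phase came out 2.6 kcal/mol too low. For the whole step, from one side of the drawing to the other, the calculation gives a reaction energy of -54.3 kcal/mol in electronic energy between the separate, relaxed molecules of the two sides at ωB97M-V/def2-TZVP//B3LYP-D3(BJ)/def2-SVP in the gas phase.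

Now the geometry of the saddle point. It has C2-C9 measuring 2.29 Å at the transition state. The forecast of 2.25 Å for C2-C9 came out 0.04 Å too short, which counts as a hit. For the other forming bond, the optimised structure has O4-C3 measuring 2.05 Å. The forecast of 2.45 Å for O4-C3 came out 0.40 Å too long. The guess that C2-C9 would be the shorter forming bond and O4-C3 the longer did not hold. The product end of the path then has C2-C9 measuring 1.52 Å at the product end of the path and O4-C3 measuring 1.35 Å.

How far have the bonds come? The bond orders are of Wiberg's kind, in the IAO basis and the charges are IAO charges, at B3LYP-D3(BJ)/def2-SVP. The two new bonds show a C2-C9 bond order of 0.33 at the transition state and an O4-C3 bond order of 0.35. Of the bonds already present, the saddle point has a C2-S7 bond order of 1.35, a C9-C3 bond order of 2.47 and an S7-O4 bond order of 1.13. Along the path the bonds change in one stage. Of the stretching of the two forming bonds in the imaginary mode, C2-C9 makes up 50%. C2-C9 has made 32% of its change in bond order at the transition state, and O4-C3 has made 30% of its change in bond order. On average the two forming bonds stand at 31% of their change in bond order. The blind forecast that the transition state would be early holds: the transition state is early.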